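Which bonds have to be made and broken here, by atom label? The drawing to start from: `CO/[CH:9]=[CH:2]/[CH:7]=[CH2:4].C[C:3](c1ccccc1)=[S:6]>>CO[C@H:9]1[CH:2]=[CH:7][CH2:4][C@:3](C)(c2ccccc2)[S:6]1`. The step drawn here, read from left to right, is a hetero-Diels-Alder reaction of a diene with a thiocarbonyl compound.

C4-C3 and C9-S6 are the new bonds on the product side, so two bonds form. Neither partner comes apart outright; what goes is double-bond character. C3-S6 drops to a single bond. C2-C9 drops to a single bond. C4-C7 drops to a single bond. C7-C2 rises to a double bond.

Left side, molecule one: methoxybutadiene, an open chain of four carbons in the order C9, C2, C7, C4, drawn double between C9 and C2 and between C7 and C4, and drawn E at the C9 end. C9 carries the methoxy group through oxygen, plus one hydrogen. C4 is a bare methylene end with two hydrogens. Left side, molecule two: thioacetophenone, whose thiocarbonyl carbon C3 carries a methyl group and a phenyl group, with S6 as the terminal sulfur.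

Right side: one molecule, a dihydrothiopyran, whose ring has six atoms, S6, C9, C2, C7, C4 and C3 in that order. S6 is now a ring sulfur between two carbons. C9 holds the methoxy group and its hydrogen, and C3 holds the methyl and phenyl groups. C4 is a ring methylene. C9 and C3 are both stereocentres, each drawn with a defined configuration.

All energies are electronic energies in the gas phase; the geometries come from B3LYP-D3(BJ)/def2-SVP and stay the same at both levels; each reaction energy is taken between the separate, relaxed molecules of the two sides. This step's reaction energy is -29.2 kcal/mol at B3LYP-D3(BJ)/def2-SVP and -23.8 kcal/mol at B3LYP-D3(BJ)/def2-TZVP; that is a shift of +5.4 kcal/mol. Among the 160 steps counted for this class, the shift has a median of +5.4 kcal/mol, eight of ten from +4.4 kcal/mol to +6.3 kcal/mol; this step is among those counted and lies inside that span. With a further step of this class in hand, add 5.4 kcal/mol to its reaction energy at B3LYP-D3(BJ)/def2-SVP to estimate the one at B3LYP-D3(BJ)/def2-TZVP, allowing 1.0 kcal/mol, that span's farthest reach from its median; the margin is on the shift between the two levels alone, not on how accurate either level is. Worked on this step, -29.2 kcal/mol plus 5.4 kcal/mol makes -23.8 kcal/mol: the value at B3LYP-D3(BJ)/def2-TZVP, to the tenth; taken over unchanged, the value at B3LYP-D3(BJ)/def2-SVP would lie 5.4 kcal/mol from the one at B3LYP-D3(BJ)/def2-TZVP. This step's reaction energy is better taken from ωB97M-V/def2-TZVP, which on the same geometries gives -33.6 kcal/mol.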